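The reactant `[CH2:9]=[CH:8][CH2:7][O:1][c:10]1[cH:4][cH:11][cH:3]c(OC(C)=O)c1` is a benzene ring that carries an allyl ether oxygen, O1, on C10 and an acetate ester two ring positions away from C10. C4, next to C10, bears only a hydrogen. In the step the O1-C7 bond breaks and the C4-C9 bond forms, so the allyl chain ends up attached through its other end. The product `[CH2:7]=[CH:8][CH2:9][C@@H:4]1[CH:11]=[CH:3]C(OC(C)=O)=C[C:10]1=[O:1]` is a ring ketone with C4 now a saturated carbon, not yet a phenol. The saddle point has a ring of six of the labelled atoms, in a boat shape.

The forecaster reasoned that the benzene ring would have to give up part of its special stability on the way to the saddle point. It thought that this should put the barrier above that of a plain allyl vinyl ether. The forecaster argued that the boat shape would cost further energy relative to a chair. For the reaction energy, the forecaster judged that the new carbonyl group and the new carbon-carbon bond would roughly pay for what the ring gives up. It thought that the acetate oxygen might steady the product slightly.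

Now to the energies, and their convention comes ahead of them: barriers are counted from the reactant at its lowest located minimum; unless something else is named they are given in electronic energy, in the gas phase, at ωB97M-V/def2-TZVP//B3LYP-D3(BJ)/def2-SVP. For this saddle point the calculation finds a barrier in electronic energy above the reactant at its lowest located minimum at ωB97M-V/def2-TZVP//B3LYP-D3(BJ)/def2-SVP in the gas phase that comes to 43.7 kcal/mol. On the height of the climb, the blind forecast of 37.0 kcal/mol for the barrier in electronic energy above the reactant at its lowest located minimum at ωB97M-V/def2-TZVP//B3LYP-D3(BJ)/def2-SVP in the gas phase lies 6.7 kcal/mol under the calculated value. The blind forecast of 2.0 kcal/mol for the reaction energy in electronic energy between the separate, relaxed molecules of the two sides at ωB97M-V/def2-TZVP//B3LYP-D3(BJ)/def2-SVP in the gas phase lies 6.1 kcal/mol under the calculated value.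

That same saddle point can be quoted in other kinds of energy. With the vibrational ground level included, going from electronic energy to electronic energy with zero-point energy at B3LYP-D3(BJ)/def2-SVP in the gas phase lowers the barrier, counted from the reactant at its lowest located minimum, by 1.8 kcal/mol. The enthalpy of activation is the heat content of the saddle point minus that of the starting material, thermal energy at the chosen temperature included. For this quantity, going from electronic energy to enthalpy at B3LYP-D3(BJ)/def2-SVP in the gas phase lowers the barrier, counted from the reactant at its lowest located minimum, by 2.0 kcal/mol. The next quantity is a barrier in free energy (harmonic, 1 atm) above the reactant at its lowest located minimum at ωB97M-V/def2-TZVP//B3LYP-D3(BJ)/def2-SVP in the gas phase that comes to 42.9 kcal/mol. When the soft vibrations are handled differently, going from electronic energy to free energy (low modes after Grimme, 1 atm) at B3LYP-D3(BJ)/def2-SVP in the gas phase lowers the barrier, counted from the reactant at its lowest located minimum, by 1.3 kcal/mol. With the other standard state the optimised structures yield a barrier in free energy (low modes after Grimme, 1 M) above the reactant at its lowest located minimum at ωB97M-V/def2-TZVP//B3LYP-D3(BJ)/def2-SVP in the gas phase that comes to 42.4 kcal/mol.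

The starting point of the count can also be moved, and then one has a barrier in electronic energy above the minimum at the reactant end of the path at ωB97M-V/def2-TZVP//B3LYP-D3(BJ)/def2-SVP in the gas phase that comes to 43.1 kcal/mol.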